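Study note on one exchange step, for later. The forecaster could see the two structures, the bonds that change, the level and the medium, and it could see no number from the calculation.

The reaction as drawn: `C=[C:1](C)[CH:5]=O.C[CH2:3]C>>C[CH:3](C)[CH:5]=O.C=[CH:1]C`. Partner A is `C[CH2:3]C`, which bears C3 and H3, and partner B is `C=[C:1](C)[CH:5]=O`, which bears C1 and C5. Reading the drawing: in partner B, C1 carries a methylene group by a double bond, a methyl group and the formyl carbon C5. In partner A, C3 is the middle carbon of the chain and carries two methyl groups, H3 and one other hydrogen. Four bonds are involved. C3-H3 breaks and H3-C1 forms, so H3 moves from C3 to C1. C1-C5 breaks and C3-C5 forms, so the formyl group moves from C1 to C3. On the right-hand side C3 bears the formyl group and its two methyl groups, and C1 bears the former H3 and keeps its double bond. The reacting atoms C1, C5, C3 and H3 form a ring of four atoms at the transition state.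

The forecaster reasoned that a strong carbon-carbon bond and a strong carbon-hydrogen bond would both have to be largely broken before the new bonds were well formed. It thought that nothing in the structures would help much. The forecaster guessed that the formyl group could delocalise some negative charge on C5 and that C3 could bear some positive character, which would lower the cost. It reasoned that the lost conjugation between the double bond and the carbonyl group would add to the cost on the breaking side. The forecaster judged the overall energy change to be close to neutral, since a new alkene carbon-hydrogen bond and a new saturated carbon-carbon bond should pay for a lost secondary carbon-hydrogen bond and a lost conjugated carbon-carbon bond. From that balance one would expect a transition state sitting midway between the two ends. The forecaster expected both carbon-carbon distances to be stretched beyond bonding, and it guessed a figure for each of them. It guessed a barrier for this four-membered array, counted from the complex of the two partners.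

Now the calculation, starting with the geometry at the top of the path. The optimised structure carries a single imaginary frequency of 1412i cm-1. Which of the four bonds move in that mode? Of the stretching of the four forming and breaking bonds in the imaginary mode, C3-H3 makes up 50%. For the bond on the other side of H3, of the stretching of the four forming and breaking bonds in the imaginary mode, H3-C1 makes up 47%. For the two carbon-carbon bonds, of the stretching of the four forming and breaking bonds in the imaginary mode, C3-C5 makes up 2%, and of the stretching of the four forming and breaking bonds in the imaginary mode, C1-C5 makes up 2%.

Where do the lengths stand? The bond that H3 leaves opens the path with C3-H3 at 1.11 Å at the reactant end of the path, and next comes C3-H3 at 1.52 Å at the transition state. The bond that H3 joins has H3-C1 at 1.40 Å, and next comes H3-C1 at 1.10 Å at the product end of the path.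

Now the two carbon-carbon bonds. The one that breaks starts the path with C1-C5 at 1.49 Å at the reactant end of the path, and next comes C1-C5 at 1.84 Å at the transition state. The forecast of 2.15 Å for C1-C5 is 0.31 Å longer than the calculated value. Read from the other end of the path, the one that forms gives C3-C5 at 1.52 Å at the product end of the path, and next comes C3-C5 at 1.93 Å at the transition state. The forecast of 2.20 Å for C3-C5 is 0.27 Å longer than the calculated value.

By bond order is meant the Wiberg bond order in the IAO basis, by charge the IAO charge, at B3LYP-D3(BJ)/def2-SVP. With that settled, how far has each bond come? Of the two bonds that break, the bond order of C1-C5 at the transition state, 0.50, is larger than that of C3-H3, 0.20. Of the two bonds that form, the bond order of H3-C1 at the transition state, 0.30, is smaller than that of C3-C5, 0.48. On the side of the breaking bonds, C3-H3 has covered 79% of the way to its product bond order at the transition state, and C1-C5 has covered 52% of the way to its product bond order. On the side of the forming bonds, C3-C5 has covered 49% of the way to its product bond order, and H3-C1 has covered 32% of the way to its product bond order. Pair by pair, at the transition state, C3-H3 is further along than H3-C1, and at the transition state, C3-H3 is further along than C3-C5. At the transition state, H3-C1 is less advanced than C1-C5. Along the path the bonds change in one stage, and along the path C1-C5 and C3-C5 change together. On average the four forming and breaking bonds stand at 53% of their change in bond order at the transition state. The blind forecast that the transition state would be central holds: this is a central transition state.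

On the frontier orbitals of the two partners, the gap from the HOMO of partner B to the LUMO of partner A at B3LYP-D3(BJ)/def2-SVP, 8.7 eV, is larger than the gap from the HOMO of partner A to the LUMO of partner B at B3LYP-D3(BJ)/def2-SVP, 7.0 eV.

Now the energy of the climb. Barriers are counted from the complex of the two partners; unless something else is named they are given in electronic energy, in the gas phase, at M06-2X/def2-TZVP//B3LYP-D3(BJ)/def2-SVP. The cost of bending the partners comes up next. The electronic distortion energy of partner B at B3LYP-D3(BJ)/def2-SVP in the gas phase, 42.5 kcal/mol, is smaller than that of partner A, 45.8 kcal/mol. Set against that stands an electronic interaction energy of -6.4 kcal/mol between the two distorted partners at the transition state at B3LYP-D3(BJ)/def2-SVP in the gas phase. Last comes the height of the step from the complex. Keeping the structures of the saddle point and of the minima on both sides as B3LYP-D3(BJ)/def2-SVP gave them, the barrier in electronic energy above the complex of the two partners in the gas phase is 83.2 kcal/mol at B3LYP-D3(BJ)/def2-SVP, 84.1 kcal/mol at ωB97M-V/def2-TZVP and 82.2 kcal/mol at M06-2X/def2-TZVP. The blind forecast of 85.0 kcal/mol for the barrier in electronic energy above the complex of the two partners at M06-2X/def2-TZVP//B3LYP-D3(BJ)/def2-SVP in the gas phase lies 2.8 kcal/mol over the calculated value.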